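A: The step as drawn is `CO[C:5](=[S:8])[O:1][c:3]1ccc(-c2ccccc2)cc1>>CO[C:5]([S:8][c:3]1ccc(-c2ccccc2)cc1)=[O:1]`. C3 is a ring carbon whose para position carries a phenyl group, and O1 links it to C5. C5 holds a methoxy group and a double bond to S8.

B: And the product side?

A: There C3 is bonded to S8, and C5 has a double bond to O1. O1 and S8 are both neighbours of C5, so the aryl group moves between two atoms on the same carbon.

As drawn, from left to right, this step is a 1,3 shift of an aryl group from oxygen to sulfur in O-aryl thiono compounds.

B: Which bonds have to change?

A: C3-S8 forms and C3-O1 breaks. O1-C5 rises to a double bond, and C5-S8 drops to a single bond.

B: How long are the forming and breaking bonds at the transition state?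

A: The optimised structure has a single imaginary frequency of 585i cm-1 and lengths of 2.30 Å for C3-S8 and 1.85 Å for C3-O1 at the transition state. Compare a C3-O1 distance of 1.39 Å at the reactant end of the path and a C3-S8 distance of 1.78 Å at the product end of the path.

B: How far has each of the two bonds come, and where on the path does this structure lie?

A: By bond order is meant the Wiberg bond order in the IAO basis, by charge the IAO charge, at B3LYP-D3(BJ)/def2-SVP. At the transition state, C3-O1 and C3-S8 are about equally far along. In detail, C3-S8 stands at 51% of its change in bond order at the transition state, and C3-O1 stands at 54% of its change in bond order. This is a central transition state. Along the path the bonds change in one stage.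

B: What do the bonds to C5 look like at that point?

A: The transition state has a bond order of 1.40 for O1-C5 at the transition state and a bond order of 1.29 for C5-S8.

B: What happens to the charges on the two atoms that exchange the aryl group?

A: O1 carries -0.31 e on O1 at the reactant end of the path and -0.40 e on O1 at the transition state. S8 carries -0.19 e on S8 at the reactant end of the path and -0.06 e on S8 at the transition state.

B: How high is the barrier, and where does the step end?

A: The setting, unless another is named: electronic energy, B3LYP-D3(BJ)/def2-TZVP//B3LYP-D3(BJ)/def2-SVP, the gas phase, with a barrier measured from the reactant at its lowest located minimum. The calculation gives a barrier of 41.7 kcal/mol in electronic energy above the reactant at its lowest located minimum at B3LYP-D3(BJ)/def2-TZVP//B3LYP-D3(BJ)/def2-SVP in the gas phase. The step finishes with a reaction energy that comes to -16.0 kcal/mol in electronic energy between the reactant and the product, each at its lowest located minimum at B3LYP-D3(BJ)/def2-TZVP//B3LYP-D3(BJ)/def2-SVP in the gas phase.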